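The question: which bonds change, and between which labelled atoms, in the step `CCOC(=O)c1ccc([C:4]2=[CH:3][C:10](=[O:2])[C:6](=[O:1])[O:7]2)cc1>>CCOC(=O)c1ccc([C:4]([CH:3]=[C:10]=[O:2])=[O:7])cc1.[C-:6]#[O+:1]`, and where does its barrier stand in its class?

In the reactant `CCOC(=O)c1ccc([C:4]2=[CH:3][C:10](=[O:2])[C:6](=[O:1])[O:7]2)cc1`, C6 bears O1 and C10 bears O2 as two adjacent carbonyl groups, O7 links C6 to C4, and C4 carries a benzene ring whose para position holds an ethyl ester group. As drawn, from left to right, this step is a loss of carbon monoxide from a furan-2,3-dione to an alpha-oxoketene.

The ring of the reactant has five atoms, C4, C3, C10, C6 and O7, with a double bond between C4 and C3 and one hydrogen on C3. Two bonds break: O7-C6 and C6-C10. Both belong to C6, which leaves with O1 as the second product `[C-:6]#[O+:1]`. The C6-O1 bond rises to a triple bond. What remains is the open chain `CCOC(=O)c1ccc([C:4](=[O:7])[CH:3]=[C:10]=[O:2])cc1`. Oxygen O7, now bonded to C4 alone, makes C4 a ketone carbon: O7-C4 rises to a double bond. C3-C4 drops to a single bond. C10-C3 rises to a double bond. C10 ends with double bonds to both C3 and O2, the ketene unit of the product.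

The geometries are those optimised in the gas phase, and a solvent model enters by single-point energies on them; the barriers told here are electronic energies, all at B3LYP-D3(BJ)/def2-SVP; as its zero a barrier has the reactant at its lowest located minimum. This step's barrier stands at 28.4 kcal/mol in the gas phase and at 31.6 kcal/mol in a conductor-like polarizable continuum model of acetonitrile; the shift with the change of medium is +3.2 kcal/mol. Across the 368 steps counted in this class, the median of the shifts is +3.1 kcal/mol, and +1.8 kcal/mol to +3.7 kcal/mol is the span of eight in ten; this step belongs to those counted and lies within that span. Where a further step of this class comes in, the barrier in the conductor-like model of acetonitrile is estimated as the one in the gas phase plus 3.1 kcal/mol, plus or minus 1.3 kcal/mol (so far does the span reach from its median); that margin is on the change of medium alone. Carried out on this step, the rule gives 28.4 kcal/mol plus 3.1 kcal/mol, that is 31.5 kcal/mol; the barrier computed in the conductor-like model of acetonitrile is 31.6 kcal/mol; the two lie 0.1 kcal/mol apart, inside the margin; the barrier in the gas phase, left as it is, lies 3.2 kcal/mol from the value computed in the conductor-like model of acetonitrile.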